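`C[C:6]([CH3:8])=[C:3](C)/[CH:1]=[N:4]/c1ccc(Br)cc1`

Start with the groups around the reacting atoms. C8 is a methyl carbon on C6, and C6 bears a second methyl group. C6 is doubly bonded to C3, which carries a methyl group of its own and is joined by a single bond to C1. C1 bears one hydrogen and is doubly bonded to the imine nitrogen N4. N4 carries a phenyl ring with bromine at the position opposite the nitrogen. The atom that moves is H8, one of the hydrogens on C8. The reaction as drawn is `C[C:6]([CH3:8])=[C:3](C)/[CH:1]=[N:4]/c1ccc(Br)cc1>>C[C:6](=[CH2:8])/[C:3](C)=[CH:1]\[NH:4]c1ccc(Br)cc1`.

As drawn, from left to right, this step is a [1,5] sigmatropic shift of hydrogen from a methyl group, cis to the imine carbon and facing the lone pair of nitrogen, to the nitrogen of a 1-azadiene, giving a dienamine.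

The drawing fixes what must change. H8-N4 forms and H8-C8 breaks. C8-C6 rises to a double bond and C6-C3 drops to a single bond. C3-C1 rises to a double bond and C1-N4 drops to a single bond.

What would one expect from these structures alone? The forecaster reasoned that this shift would pass through a single transition state in one stage. The forecaster assumed that the step would have no strong driving force. It expected the transition state to sit near the middle of the path. The forecaster pictured the forming and breaking bonds changing together. The forecaster reasoned that the cost of bringing the two ends of the chain toward the partly bonded hydrogen would govern the barrier. That barrier should be typical of a hydrogen shift lacking special assistance.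

Now the path, from the reactant end onward. Unless something else is named, an energy here is an electronic energy at B3LYP-D3(BJ)/def2-SVP in the gas phase and a barrier is counted from the minimum at the reactant end of the path. The bond orders are of Wiberg's kind, in the IAO basis.

Begin the reading at H8, with its distances to N4 and C8. The point at 3% of the stretch of the path in which the bonds change has an electronic energy at B3LYP-D3(BJ)/def2-SVP in the gas phase of 9.2 kcal/mol above the minimum at the reactant end of the path, with 1.93 Å for H8-N4 (bond order 0.05), 1.10 Å for H8-C8 (0.88).

Where does the transition state lie? 46% of the stretch of the path in which the bonds change lies before the transition state. The blind forecast that the transition state would be central holds: at the transition state the two forming and breaking bonds stand, on average, at 51% of their change in bond order; under 40% counts as early and over 60% as late, so it is central; the per cent of the stretch measures something else, the place on the way.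

What of the sequence of the two bonds? The blind forecast that the two bonds would change together along the path is left without a verdict here.

Then the count of stages. The forecast that the path would run in one stage holds: along the path the bonds change in one stage.

How high is the transition state? The calculation gives a 28.1 kcal/mol barrier in electronic energy above the minimum at the reactant end of the path at ωB97M-V/def2-TZVP//B3LYP-D3(BJ)/def2-SVP in the gas phase. Beside it stands a 23.8 kcal/mol barrier in electronic energy above the minimum at the reactant end of the path at B3LYP-D3(BJ)/def2-SVP in the gas phase. The blind forecast of 33.0 kcal/mol for the barrier in electronic energy above the minimum at the reactant end of the path at B3LYP-D3(BJ)/def2-SVP in the gas phase came out 9.2 kcal/mol too high.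

On the descent, H8 is again the atom to watch, between N4 and C8. The point at 96% of the stretch of the path in which the bonds change has an electronic energy at B3LYP-D3(BJ)/def2-SVP in the gas phase of 6.9 kcal/mol above the minimum at the reactant end of the path, with 1.02 Å for H8-N4 (bond order 0.82), 1.91 Å for H8-C8 (0.06).

From the point at 96% of that stretch the energy has 6.7 kcal/mol yet to fall to the minimum at the product end of the path. Next comes a reaction energy that comes to 0.2 kcal/mol in electronic energy between the minima at the two ends of the path at B3LYP-D3(BJ)/def2-SVP in the gas phase.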